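Question: where on its path does the saddle point of the step `Fc1ccccc1[C:8]#[N+:7][N-:5][CH:9]=[CH2:3]>>Fc1ccccc1[C:8]1=[N:7][N:5]=[CH:9][CH2:3]1` lie, and how does that place stand among the steps of its class and against the reaction energy?

Answer: start with the groups on the reacting atoms as drawn. C8 bears a benzene ring with one fluorine on the ortho position, and that ring stays on C8 from reactant to product. C8 carries no hydrogen on either side. N7 stands next to C8 and bears a formal plus charge; N5 stands next to N7 and bears a formal minus charge. N5 carries the vinyl group, made up of C9 and C3: C9 is the inner carbon with one hydrogen, and C3 is the methylene end with two hydrogens. The fluorine stands on the benzene ring and on none of the five atoms of the chain.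

The step drawn here, read from left to right, is a 1,5-electrocyclisation of an N-vinyl nitrile imine.

The reactant is an open chain of five atoms, C8, N7, N5, C9 and C3, with a triple bond between C8 and N7 and a double bond between C9 and C3. The two ends of that chain, C8 and C3, are unbonded in the reactant. In the product they are joined: C8-C3 forms, and it is the one new bond of the step. No bond breaks. The product `Fc1ccccc1[C:8]1=[N:7][N:5]=[CH:9][CH2:3]1` carries no formal charge and holds a five-membered ring. That ring runs through C8, N7, N5, C9 and C3, with three carbons and two nitrogens. Around the ring the drawn bonds shift. C9-C3 drops to a single bond. N5-C9 rises to a double bond. C8-N7 passes from the triple bond of the reactant to the double bond of the product. N5-N7 is drawn single on both sides. No hydrogen moves: C3 becomes a methylene group flanked by C8 and C9, with both its hydrogens, and C9 keeps its one hydrogen. The benzene ring stands directly on C8, one of the two atoms of the new bond. The quantity to ask about is how far C8-C3 has come at the saddle point of this path.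

At B3LYP-D3(BJ)/def2-SVP in the gas phase: electronic energies, counted from the minimum at the reactant end of the path; a bond's progress is the share made of its change in Wiberg bond order between the path's two ends. The step has a barrier of 19.0 kcal/mol and a reaction energy of -38.7 kcal/mol. At the saddle point C8-C3 measures 2.39 Å (bond order 0.33). The 108 steps of its class, computed alike, have a median of 26% for how far the forming bond has come at the saddle point, and eight of ten lie between 25% and 28%; here it is 28%: this step lies at the upper edge of that span, within a point of its end. Halved at the median of their reaction energies, -39.9 kcal/mol, these steps show a median of 26% at the saddle points of the more downhill half and of 27% in the other half: within a point of each other: in this class the two halves do not part; this step is of the less downhill half. Three classes computed alike, in the order of their median reaction energies, each with that median and with the median of how far the bonds have come at its saddle points: this step's class, 108 steps: -39.9 kcal/mol, 26%; a Chapman rearrangement, 144 steps: -18.8 kcal/mol, 46%; a 1,3-dipolar cycloaddition of nitrous oxide to an alkene, 79 steps: +0.9 kcal/mol, 42%. Within 2 points of the median of this step's class: there lie eight of ten or more of its steps, and so much a next step of the class has to allow for. With the geometries unchanged, a better level, ωB97M-V/def2-TZVP, gives this step a reaction energy of -50.9 kcal/mol. ωB97M-V/def2-TZVP also gives this step a barrier of 14.4 kcal/mol, though there it is not clearly the better level. At ωB97M-V/def2-TZVP the median reaction energy for this step's class would be about -51 kcal/mol in place of -39.9 kcal/mol. At ωB97M-V/def2-TZVP the median reaction energy for the 1,3-dipolar cycloaddition of nitrous oxide to an alkene would be about -5 kcal/mol in place of +0.9 kcal/mol, so over half of the steps counted for it are downhill, not uphill.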